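The question is how high the barrier of the step below stands, and what that number depends on. In `C=C/[C:5](OC(=O)OC)=[CH:8]\[CH:6]=[CH:2]/[CH3:4]>>C=C[C@@H:5](OC(=O)OC)/[CH:8]=[CH:6]\[CH:2]=[CH2:4]`, C5 carries the carbonate oxygen and a vinyl group and is double-bonded to C8, and C4 is the methyl carbon on C2, holding H4 at the other end of the chain C5, C8, C6, C2, C4. H4 moves between the two ends of that chain: H4-C5 forms and H4-C4 breaks. C4-C2 rises to a double bond and C6-C8 rises to a double bond, while C2-C6 drops to a single bond and C8-C5 drops to a single bond. The step drawn here, read from left to right, is a [1,5]-sigmatropic hydrogen shift.

The forecaster reasoned that the carbonate oxygen would lose its donation into the conjugated chain once C5 was saturated. It reasoned that the vinyl group would be cut off from conjugation with the diene. It judged that a methyl-bearing alkene would be traded for a less stable terminal methylene. The forecaster concluded that the product should lie above the reactant. The forecaster reasoned that the long travel of the hydrogen would be what the barrier pays for. It argued that the oxygen should help C5 accept the hydrogen, and that the vinyl group should stabilize the delocalized transition structure.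

Now for the height of the climb. For every energy below, unless something else is named, barriers are counted from the reactant at its lowest located minimum and given in electronic energy, in the gas phase, at ωB97M-V/def2-TZVP//B3LYP-D3(BJ)/def2-SVP. The calculation gives a 40.3 kcal/mol barrier in electronic energy above the reactant at its lowest located minimum at ωB97M-V/def2-TZVP//B3LYP-D3(BJ)/def2-SVP in the gas phase. The blind forecast of 36.0 kcal/mol for the barrier in electronic energy above the reactant at its lowest located minimum at ωB97M-V/def2-TZVP//B3LYP-D3(BJ)/def2-SVP in the gas phase was 4.3 kcal/mol too low.

The count has a second starting point, and from it the saddle point carries a 36.9 kcal/mol barrier in electronic energy above the minimum at the reactant end of the path at ωB97M-V/def2-TZVP//B3LYP-D3(BJ)/def2-SVP in the gas phase.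

Now the method. Level after level on the same structures (the saddle point and the minima on both sides, from B3LYP-D3(BJ)/def2-SVP), the barrier in electronic energy above the reactant at its lowest located minimum in the gas phase reads 39.7 kcal/mol at B3LYP-D3(BJ)/def2-SVP, 40.7 kcal/mol at B3LYP-D3(BJ)/6-31G(d), 40.4 kcal/mol at B3LYP-D3(BJ)/def2-TZVP, 40.6 kcal/mol at M06-2X/6-311+G(d,p) and 40.3 kcal/mol at ωB97M-V/def2-TZVP. Measured against the geometry's own level, from B3LYP-D3(BJ)/def2-SVP to B3LYP-D3(BJ)/def2-TZVP//B3LYP-D3(BJ)/def2-SVP the barrier, counted from the reactant at its lowest located minimum, moves by 0.7 kcal/mol: the two values count as about the same; both barriers are in electronic energy in the gas phase. Another comparison concerns the other functional: from B3LYP-D3(BJ)/def2-SVP to M06-2X/6-311+G(d,p)//B3LYP-D3(BJ)/def2-SVP the barrier, counted from the reactant at its lowest located minimum, moves by 0.9 kcal/mol: the two values count as about the same; both barriers are in electronic energy in the gas phase.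

Last comes where the step leads. The path shows a reaction energy of 1.9 kcal/mol in electronic energy between the minima at the two ends of the path at ωB97M-V/def2-TZVP//B3LYP-D3(BJ)/def2-SVP in the gas phase. The path also shows a reaction energy of 4.5 kcal/mol in electronic energy between the minima at the two ends of the path at B3LYP-D3(BJ)/def2-SVP in the gas phase. The step shows a reaction energy of 3.8 kcal/mol in electronic energy between the reactant and the product, each at its lowest located minimum at ωB97M-V/def2-TZVP//B3LYP-D3(BJ)/def2-SVP in the gas phase. The blind forecast of 4.0 kcal/mol for the reaction energy in electronic energy between the reactant and the product, each at its lowest located minimum at ωB97M-V/def2-TZVP//B3LYP-D3(BJ)/def2-SVP in the gas phase was 0.2 kcal/mol too high, which counts as a hit.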